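How far along its path does the saddle point of this step lie, and where does that place the step among the steps of its class?

At the reactant end of the path, before any bond has started to change, the molecule is `c1cc(-c2ccncc2)[n:4][c:9]([N:7]=[N+:3]=[N-:2])c1`, and at the other end of the path it is `c1cc(-c2ccncc2)[n:4]2[n:2][n:3][n:7][c:9]2c1`. The step drawn here, read from left to right, is an azide-tetrazole ring closure.

The reactant is a pyridine ring that carries two groups, and both stand on the carbons flanking its ring nitrogen N4. C9, on one side of N4, bears the azide group through N7. The chain of that group runs from C9 to N7, from N7 to the central atom N3, and from N3 to the terminal atom N2. As drawn, N3 carries a formal positive charge and N2 a formal negative charge, and a double bond joins N7 to N3, as another joins N3 to N2. The ring carbon on the other side of N4 bears a second pyridine ring, attached through the carbon opposite that ring's own nitrogen. The other ring neighbour of C9 is a carbon bearing hydrogen. N4 itself bears no group: its neighbours in the reactant are C9 and the carbon with the second pyridine ring.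

The step involves this one molecule, and its two reacting ends are N2, at the free end of the azide group, and N4, in the ring. The new bond N4-N2 forms and closes a ring through N4, N2, N3, N7 and C9. No bond on the drawn structures breaks, and no hydrogen moves. C9-N7 gains double-bond character. N3-N2 stays in the product as the link between those two atoms in the new ring.

The product is a pair of fused rings, a five-membered ring of four nitrogen atoms and one carbon, and a six-membered ring. N4 and C9 are the two atoms that these rings share. The product as drawn carries no formal charges. The second pyridine ring stays on its carbon, which is now bonded to N4 of the fused system.

How far a bond has come means the share that it has made of its change in Wiberg bond order between the path's two ends; energies are electronic, at B3LYP-D3(BJ)/def2-SVP, in the gas phase, counted from the minimum at the reactant end of the path. The barrier comes to 21.1 kcal/mol, the reaction energy to +3.8 kcal/mol. At the saddle point N4-N2 measures 1.96 Å (bond order 0.48). The forming bond has come 39% of its way at the saddle point; the 382 steps of its class computed alike show a median of 36%, eight of ten between 23% and 39%: this step lies at the upper edge of that span, within a point of its end. Up to a reaction energy of +0.9 kcal/mol, their median, these steps make up the half with the lower reaction energies, with saddle points at a median of 25%; the other half at 38%: in this class the bonds have come less far at the saddle points of the steps with the lower reaction energies; this step is of the half with the higher reaction energies. Three classes, computed alike and ordered by their median reaction energies, each with that median and, behind it, the median of how far the bonds have come at its saddle points: 57 steps of the kind a 1,3-dipolar cycloaddition of an azomethine imine to an alkyne: -58.7 kcal/mol, 24%; 2,117 steps of the kind a Claisen-type [3,3]-sigmatropic rearrangement of an allyl vinyl or allyl aryl ether, sulfide or amine: -16.3 kcal/mol, 44%; this step's own class, 382 steps: +0.9 kcal/mol, 36%. Eight of ten or more of the steps of this step's class keep within 13 points of its median; allow for as much on a next step of the class; less far the lower that next step's reaction energy. On the same geometries the more reliable ωB97M-V/def2-TZVP gives this step a reaction energy of -2.0 kcal/mol. Whether the step is uphill or downhill therefore depends on the level. At ωB97M-V/def2-TZVP the median reaction energy for this step's class would be about -5 kcal/mol in place of +0.9 kcal/mol, so over half of the steps counted for it are downhill, not uphill.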